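In the reaction `COc1ccc([C:6]#[N+:1][CH2-:9])cc1.C[CH:8]=[CH2:3]>>COc1ccc([C:6]2=[N:1][CH2:9][CH2:3][C@@H:8]2C)cc1`, a para-methoxyphenyl group sits on C6, C9 is a methylene end with two hydrogens, and a methyl group sits on C8 of the alkene. As drawn, from left to right, this step is a 1,3-dipolar cycloaddition of a nitrile ylide to an alkene. The ylide is an overall neutral molecule with a formal positive charge on N1 and a formal negative charge on C9, and its carbon-nitrogen triple bond runs from the aryl-bearing carbon to that nitrogen. The alkene is propene, whose double bond joins C8 to C3, and C3 is its unsubstituted methylene end. The product is one molecule, a cyclic imine with a five-membered ring of four carbon atoms and one nitrogen atom. Two bonds are new on the product side. C6-C8 forms between the aryl-bearing carbon of the ylide and the methyl-bearing carbon of the alkene, and C9-C3 forms between the two methylene ends. C8-C3 drops to a single bond. No bond is gone from the product side: each pair of atoms bonded in the reactants remains bonded. The carbon-nitrogen triple bond of the ylide appears as a double bond in the product, which carries no formal charges. The aryl group and the methyl group stand on adjacent ring atoms, and C8 is a stereocentre, drawn as one configuration. The class is one in which two molecules become one; the geometries, the harmonic frequencies and the energies all come from one level, B3LYP-D3(BJ)/def2-SVP in the gas phase; for both reaction energies the reactant side's energy is taken off the product side's: a difference between the separate, relaxed molecules of the two sides. The correction of this step is +6.3 kcal/mol: its reaction energy is -70.7 kcal/mol in electronic energy and -64.4 kcal/mol with zero-point energy. The correction is a change in zero-point energy, the energy that every vibration keeps even at absolute zero: two molecules end as one, so free motion has turned into further vibrations, and the product side holds more zero-point energy. Whatever the class, over 22,029 computed steps in which two molecules become one, the largest with 28 non-hydrogen atoms, the corrections centre on a median of +4.5 kcal/mol, with four in five between +3.4 kcal/mol and +5.6 kcal/mol; for a step whose class is not counted, that gives: electronic reaction energy plus 4.5 kcal/mol, margin 1.1 kcal/mol. That margin comes from the classes counted, most of them cycloadditions, and holds less often outside them. Set apart as this class, 262 counted steps show a median correction of +6.1 kcal/mol, with +5.6 kcal/mol to +6.6 kcal/mol for four in five; the step told here stands inside that range. Knowing the class sharpens the estimate: add 6.1 kcal/mol to the electronic reaction energy of a further step to reach the one with zero-point energy, margin 0.5 kcal/mol, as far as that range reaches from the median; both margins are on the correction between the two kinds of energy, neither on the level's own error. Worked on this step, the rule by the count of molecules gives -66.2 kcal/mol; computed: -64.4 kcal/mol; 1.8 kcal/mol apart, outside the count's margin of 1.1 kcal/mol. Worked with the class's median, -70.7 kcal/mol plus 6.1 kcal/mol comes to -64.6 kcal/mol, 0.2 kcal/mol from the computed -64.4 kcal/mol, inside the class's margin of 0.5 kcal/mol; the nearer estimate is the class's.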